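`CC(C)(C)[CH:1]=[N+:9]=[N-:8].CO[C:3]#[CH:5]>>CO[C:3]1=[CH:5][C@H:1](C(C)(C)C)[N:9]=[N:8]1`

`COC(=O)[CH:1]=[N+:9]=[N-:8].CO[C:3]#[CH:5]>>COC(=O)[C@H:1]1[N:9]=[N:8][C:3](OC)=[CH:5]1`

Each of the two reactions drawn here, read from left to right, is a 1,3-dipolar cycloaddition of a diazo compound to an alkyne.

One swap separates the two drawings: the group on C1 is tert-butyl in the tert-butyl member and methoxycarbonyl, a methyl ester bound through its carbonyl carbon, in the methoxycarbonyl member. That group sits directly on a reacting atom: C1 is one end of the new bond C1-C5. Each diazo compound is a chain C1-N9-N8, with one hydrogen and the group on C1, N9 carrying the formal plus charge and N8 the formal minus charge. The partner in both members is methoxyacetylene: C3 carries the methoxy group, C5 carries a hydrogen, and C5-C3 is the triple bond. Two new bonds form in both reactions: C1-C5 and N8-C3. No bond is drawn as breaking outright. C1-N9 drops to a single bond, and C5-C3 is a double bond in the product. Both products are five-membered rings of C1, N9, N8, C3 and C5, with a double bond between the two nitrogens. C1 is now a ring carbon with four single bonds, holding its hydrogen and the tert-butyl or methoxycarbonyl group; C3 keeps the methoxy group and is bonded to N8, and C5 keeps its hydrogen.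

For either member a barrier is the height above the separated molecules; all barriers here are electronic energies in the gas phase; one set of geometries, from B3LYP-D3(BJ)/def2-SVP, serves both levels; gaps of 1.0 kcal/mol or less are left uncalled.

At B3LYP-D3(BJ)/def2-SVP, the tert-butyl member has a barrier of 10.8 kcal/mol and the methoxycarbonyl member one of 15.7 kcal/mol; the gap is 4.9 kcal/mol, and the lower barrier is the tert-butyl member's.

The tert-butyl member's barrier stands at 13.7 kcal/mol and the methoxycarbonyl member's at 18.1 kcal/mol at B3LYP-D3(BJ)/def2-TZVP, a gap of 4.4 kcal/mol with the tert-butyl member as the lower.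

Set against B3LYP-D3(BJ)/def2-SVP, B3LYP-D3(BJ)/def2-TZVP moves the tert-butyl member's barrier by +2.9 kcal/mol and the methoxycarbonyl member's by +2.4 kcal/mol; with its sign, as the methoxycarbonyl member's barrier less the tert-butyl member's, the gap reads +4.9 kcal/mol and then +4.4 kcal/mol: a move of 0.5 kcal/mol.

Taking the counted pairs of the class together, 407 pairs of 380 reactions, the sizes of the moves have these medians: 2.5 kcal/mol for a barrier, 0.4 kcal/mol for a gap; for eight of ten gaps the move is 1.0 kcal/mol or less; counted over the 282 pairs whose gap is called at B3LYP-D3(BJ)/def2-SVP: the same order at B3LYP-D3(BJ)/def2-TZVP in 247, the other order in 1, too close to call in 34; this pair is one of those counted.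

As for a further pair of this class, carry the gap over from B3LYP-D3(BJ)/def2-SVP to B3LYP-D3(BJ)/def2-TZVP unchanged and allow 1.0 kcal/mol, which covers eight cases of ten; a barrier by itself moves by 2.5 kcal/mol in the median, at least twice as far as a gap (0.4 kcal/mol); none of these numbers says how accurate either level is.

With 0.5 kcal/mol, the move of this pair's gap lies within the allowance of 1.0 kcal/mol; and the order stands: the lower barrier is the tert-butyl member's at B3LYP-D3(BJ)/def2-SVP and at B3LYP-D3(BJ)/def2-TZVP.

How often such an estimate holds was counted on some computed cases of the class; for further cases it may hold less often.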